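The bonds to be made and broken stand in `C[N:10]=[C:8]=[N:2]c1ccc(C#N)cc1.[O:3]=[CH:5][OH:9]>>C/[N:10]=[C:8](/[NH:2]c1ccc(C#N)cc1)[O:3][CH:5]=[O:9]`: N2-H9 and C8-O3 form, and O9-H9 breaks.

As drawn, from left to right, this step is an addition of a carboxylic acid to a carbodiimide over a ring of six, giving the O-acylisourea.

What are the two molecules on the left? One is a carbodiimide, with C8 as the carbon between its two nitrogens, a methyl group on N10 and, on N2, a phenyl ring bearing a cyano group para to N2. The other is formic acid, with O3 as its carbonyl oxygen and O9 as its hydroxyl oxygen, which carries H9.

What stands on the right? A single molecule, in which a formyl group is attached through O3 to C8. N2 now carries the former H9 beside its phenyl ring, and O9 is the carbonyl oxygen of the formyl group.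

Which drawn bonds change beyond the three named? O3-C5 drops to a single bond, C5-O9 rises to a double bond, and N2-C8 drops to a single bond.

Which nitrogen receives the hydrogen, and which oxygen joins the carbon? H9 goes to N2, the nitrogen with the phenyl ring, and N10, the nitrogen with the methyl group, receives none. The oxygen that joins C8 and the oxygen that gives up H9 are two different atoms of the acid, O3 and O9.

A single level serves throughout, B3LYP-D3(BJ)/def2-SVP in the gas phase, for geometries and harmonic frequencies too; in this class two molecules become one; both reaction energies are differences between the separate, relaxed molecules of the two sides, product side less reactant side; ideal gases, 1 atm for each species, 298.15 K: so the free energies are defined; the entropy term is the step's change of entropy times minus the temperature, and entropy that is lost gives that term a plus sign.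

A correction of +15.4 kcal/mol leads from this step's reaction energy of -19.5 kcal/mol in electronic energy to -4.1 kcal/mol in free energy.

One molecule is left where two moved and turned freely, their lost motion now vibration: the entropy term alone comes to +13.2 kcal/mol; beside the entropy term stands +2.2 kcal/mol of zero-point energy and thermal enthalpy.

Taking every class together, over 30,148 computed steps in which two molecules become one, none larger than 28 non-hydrogen atoms, +18.1 kcal/mol is the median correction, and from +16.0 kcal/mol to +19.8 kcal/mol lie four in five; where no class is known, the rule by the count of molecules serves: add 18.1 kcal/mol to the electronic reaction energy and keep a margin of 2.1 kcal/mol. That margin comes from the classes counted, most of them cycloadditions, and does not hold for every class: many steps that join two molecules add only about 15 kcal/mol.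

Counting this class alone, 71 steps give a median correction of +15.3 kcal/mol, four in five between +14.6 kcal/mol and +16.4 kcal/mol; this step's own correction lies inside that range.

To estimate the reaction energy in free energy of a further step of this class, add 15.3 kcal/mol to its electronic reaction energy and allow a margin of 1.1 kcal/mol, the greatest distance from the median inside that range; at least four in five of the counted steps lie within it; a margin here is on the correction alone, not on the reaction energy's own accuracy.

Here the rule by the count of molecules yields -1.4 kcal/mol and the calculation -4.1 kcal/mol: a gap of 2.7 kcal/mol, outside that rule's margin of 2.1 kcal/mol.

By the class's rule the estimate is -19.5 kcal/mol plus 15.3 kcal/mol, or -4.2 kcal/mol: a gap of 0.1 kcal/mol to the computed -4.1 kcal/mol, inside that rule's margin of 1.1 kcal/mol; the nearer estimate is the class's.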